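A: The labels in `CC(=O)O/[CH:6]=[CH:1]/[CH:7]=[CH:8]/COC[CH:4]=[CH2:3]>>CC(=O)O[C@H:6]1[CH2:3][C@H:4]2COC[C@H:8]2[CH:7]=[CH:1]1` name the bonds to make: C8-C4 forms and C6-C3 forms. No bond is drawn as breaking outright. C7-C1 rises to a double bond, while C8-C7, C1-C6 and C4-C3 each drop to a single bond.

B: What links the two reacting ends?

A: A chain with an ether oxygen links C8 to C4, and the ester group stands on C6. The drawn product has two fused rings, one of six carbons and one of five atoms that includes the oxygen.

A: As drawn, from left to right, this step is an intramolecular Diels-Alder reaction.

B: How high is the barrier, then? And when one saddle point can be quoted as several numbers, which number is meant?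

A: Here the level is ωB97M-V/def2-TZVP//B3LYP-D3(BJ)/def2-SVP in the gas phase, energies are told in electronic energy and a barrier is measured from the reactant at its lowest located minimum, save where something else is named. The calculation finds a barrier of 24.3 kcal/mol at ωB97M-V/def2-TZVP//B3LYP-D3(BJ)/def2-SVP in the gas phase, in electronic energy, above the reactant at its lowest located minimum.

B: And beside the bare electronic energy? Begin with the vibrations.

A: Zero-point energy is the vibrational energy that a molecule keeps even at absolute zero. With this term the step has a barrier of 25.1 kcal/mol at ωB97M-V/def2-TZVP//B3LYP-D3(BJ)/def2-SVP in the gas phase, in electronic energy with zero-point energy, above the reactant at its lowest located minimum. Going from electronic energy to electronic energy with zero-point energy at B3LYP-D3(BJ)/def2-SVP in the gas phase moves the barrier, counted from the reactant at its lowest located minimum, by 0.8 kcal/mol: the two values count as about the same.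

B: Enthalpy?

A: Here the saddle point comes with a barrier of 23.7 kcal/mol at ωB97M-V/def2-TZVP//B3LYP-D3(BJ)/def2-SVP in the gas phase, in enthalpy, above the reactant at its lowest located minimum. Going from electronic energy to enthalpy at B3LYP-D3(BJ)/def2-SVP in the gas phase moves the barrier, counted from the reactant at its lowest located minimum, by 0.6 kcal/mol: the two values count as about the same.

B: And free energy, with the vibrations treated harmonically?

A: That kind brings a barrier of 28.5 kcal/mol at ωB97M-V/def2-TZVP//B3LYP-D3(BJ)/def2-SVP in the gas phase, in free energy (harmonic, 1 atm), above the reactant at its lowest located minimum. Going from electronic energy to free energy (harmonic, 1 atm) at B3LYP-D3(BJ)/def2-SVP in the gas phase raises the barrier, counted from the reactant at its lowest located minimum, by 4.2 kcal/mol.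

B: What do the low modes change?

A: Treated after Grimme, they give a barrier of 27.3 kcal/mol at ωB97M-V/def2-TZVP//B3LYP-D3(BJ)/def2-SVP in the gas phase, in free energy (low modes after Grimme, 1 atm), above the reactant at its lowest located minimum. Going from electronic energy to free energy (low modes after Grimme, 1 atm) at B3LYP-D3(BJ)/def2-SVP in the gas phase raises the barrier, counted from the reactant at its lowest located minimum, by 3.0 kcal/mol.

B: Then the standard state.

A: For the other standard state, the low-mode treatment brings a barrier of 27.3 kcal/mol at ωB97M-V/def2-TZVP//B3LYP-D3(BJ)/def2-SVP in the gas phase, in free energy (low modes after Grimme, 1 M), above the reactant at its lowest located minimum, and the harmonic one brings a barrier of 28.5 kcal/mol at ωB97M-V/def2-TZVP//B3LYP-D3(BJ)/def2-SVP in the gas phase, in free energy (harmonic, 1 M), above the reactant at its lowest located minimum.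

B: Keep the same geometries and swap the level: what does each one give?

A: The barrier in electronic energy above the reactant at its lowest located minimum in the gas phase, always with the saddle point and the minima on both sides as optimised at B3LYP-D3(BJ)/def2-SVP, comes to 19.6 kcal/mol at B3LYP-D3(BJ)/def2-SVP, 25.8 kcal/mol at B3LYP/6-31G(d), 21.3 kcal/mol at M06-2X/6-31G(d), 25.9 kcal/mol at ωB97X-D/def2-TZVP and 24.3 kcal/mol at ωB97M-V/def2-TZVP.

B: And each against the level that produced the geometries?

A: In electronic energy in the gas phase, the change from B3LYP-D3(BJ)/def2-SVP to B3LYP/6-31G(d)//B3LYP-D3(BJ)/def2-SVP raises the barrier, counted from the reactant at its lowest located minimum, by 6.2 kcal/mol. Then, in electronic energy in the gas phase, the change from B3LYP-D3(BJ)/def2-SVP to M06-2X/6-31G(d)//B3LYP-D3(BJ)/def2-SVP raises the barrier, counted from the reactant at its lowest located minimum, by 1.7 kcal/mol. Finally, in electronic energy in the gas phase, the change from B3LYP-D3(BJ)/def2-SVP to ωB97X-D/def2-TZVP//B3LYP-D3(BJ)/def2-SVP raises the barrier, counted from the reactant at its lowest located minimum, by 6.3 kcal/mol.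

B: Where does the step lead?

A: The step has a reaction energy of -43.6 kcal/mol at ωB97M-V/def2-TZVP//B3LYP-D3(BJ)/def2-SVP in the gas phase, in electronic energy, between the minima at the two ends of the path. It also has a reaction energy of -38.7 kcal/mol at B3LYP-D3(BJ)/def2-SVP in the gas phase, in electronic energy, between the minima at the two ends of the path.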